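The groups at the reacting atoms can be read from the step as drawn: `C[c:1]1[cH:6][cH:3]c(=O)o[cH:4]1.FC(F)[C:7]#[CH:8]>>C[C:1]1=[CH:6][C@H:3]2C(=O)O[C@@H:4]1[CH:8]=[C:7]2C(F)F`. As drawn, from left to right, this step is a Diels-Alder reaction of a 2-pyrone with an alkyne. The pyrone is a six-membered ring of five carbon atoms and one oxygen atom, with a carbonyl group on one ring carbon and a methyl group on another. C3 carries a hydrogen and stands next to the carbonyl carbon; C4 carries a hydrogen and is bonded to the ring oxygen. The methyl group stands on C1, the neighbour of C4. In the alkyne, C8 is the terminal carbon and carries a hydrogen, while C7 carries the difluoromethyl group. The product side holds one bicyclic lactone, in which C3 and C4 are the bridgeheads, linked by three bridges of two atoms each: C6 and C1, the carbonyl carbon and the ring oxygen, and C7 and C8. Two bonds form, C3-C7 and C4-C8, and no bond between two atoms is gone. C3-C6 drops to a single bond, and so does C1-C4, while C6-C1 rises to a double bond. C7-C8, a triple bond in the alkyne, is a double bond in the product. All energies are electronic energies in the gas phase; the two levels differ in how the energy is computed, not in the structures: the geometries are those of B3LYP-D3(BJ)/def2-SVP; each reaction energy is taken between the separate, relaxed molecules of the two sides. The reaction energy of this step is -36.6 kcal/mol at B3LYP/def2-SVP, -44.3 kcal/mol at B3LYP-D3(BJ)/def2-SVP: the reaction energy shifts by -7.7 kcal/mol. In this class, with 389 steps counted, the median shift is -9.0 kcal/mol, with eight of ten between -10.6 kcal/mol and -7.8 kcal/mol; among those counted, this step lies over that span. With a further step of this class in hand, take 9.0 kcal/mol off the value at B3LYP/def2-SVP, and the result estimates that step's reaction energy at B3LYP-D3(BJ)/def2-SVP, with a margin of 1.6 kcal/mol (how far that span reaches from its median); such a margin covers the move from one level to the other and says nothing of the error left at the second. This step by the rule: -36.6 kcal/mol less 9.0 kcal/mol comes to -45.6 kcal/mol, where B3LYP-D3(BJ)/def2-SVP gives -44.3 kcal/mol, 1.3 kcal/mol away, inside the margin; a step beyond the span's end nearer the median can still lie inside the margin, which is the span's longer side.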